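The ring in which the bonds change holds five atoms at the saddle point of `CC[N:2]=[N+:6]=[N-:1].CC(C)N(C)[C:7]#[N:4]>>CC[n:2]1[n:6][n:1][n:4][c:7]1N(C)C(C)C`: N2, N6 and N1 from the azide, C7 and N4 from the cyano group. The step drawn here, read from left to right, is a 1,3-dipolar cycloaddition of an organic azide to a cyano group.

What must happen between the two drawn molecules? N2 carries the ethyl group, and in the product it is bonded to C7, the carbon that also bears the amino nitrogen with its methyl and isopropyl groups. N1, the end nitrogen of the azide with the formal negative charge, is bonded in the product to N4, the nitrogen of the cyano group. So N2-C7 and N1-N4 are the two new bonds. Nothing leaves: every atom of both molecules stands in the product.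

Where does the saddle point come from? It was optimised at B3LYP-D3(BJ)/def2-SVP, as were the minima on both sides, and every other level in this text is a single-point energy on those geometries. How far, then, does the barrier differ from level to level? Here the level is B3LYP-D3(BJ)/def2-SVP in the gas phase, energies are told in electronic energy and a barrier is measured from the separated molecules, save where something else is named.

What happens when the dispersion term goes and the basis set changes as well? In electronic energy in the gas phase, the change from B3LYP-D3(BJ)/def2-SVP to B3LYP/6-31G(d)//B3LYP-D3(BJ)/def2-SVP raises the barrier, counted from the separated molecules, by 6.6 kcal/mol.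

And the dispersion term alone, with the basis set kept? At B3LYP-D3(BJ)/def2-SVP, in electronic energy, the D3(BJ) dispersion term lowers the barrier, counted from the separated molecules, by 7.3 kcal/mol.

Now keep the functional and the dispersion term and change only the basis set: what is the shift then? In electronic energy in the gas phase, the change from B3LYP-D3(BJ)/def2-SVP to B3LYP-D3(BJ)/def2-TZVP//B3LYP-D3(BJ)/def2-SVP raises the barrier, counted from the separated molecules, by 5.1 kcal/mol.

Two other functionals remain. What does a change of functional do on the same basis set? In electronic energy in the gas phase, the change from B3LYP-D3(BJ)/def2-SVP to PBE0-D3(BJ)/def2-SVP//B3LYP-D3(BJ)/def2-SVP moves the barrier, counted from the separated molecules, by 0.6 kcal/mol: the two values count as about the same. What of the last level, where functional and basis set both differ? In electronic energy in the gas phase, the change from B3LYP-D3(BJ)/def2-SVP to ωB97X-D/def2-TZVP//B3LYP-D3(BJ)/def2-SVP raises the barrier, counted from the separated molecules, by 7.9 kcal/mol.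

What are the barriers themselves, taken in the same sequence? The starting value in the calculation is a barrier of 20.2 kcal/mol in electronic energy above the separated molecules at B3LYP-D3(BJ)/def2-SVP in the gas phase. Next comes a barrier of 26.8 kcal/mol in electronic energy above the separated molecules at B3LYP/6-31G(d)//B3LYP-D3(BJ)/def2-SVP in the gas phase. Then stands a barrier of 27.5 kcal/mol in electronic energy above the separated molecules at B3LYP/def2-SVP//B3LYP-D3(BJ)/def2-SVP in the gas phase. The change of basis set gives a barrier of 25.3 kcal/mol in electronic energy above the separated molecules at B3LYP-D3(BJ)/def2-TZVP//B3LYP-D3(BJ)/def2-SVP in the gas phase. The two other functionals give a barrier of 19.6 kcal/mol in electronic energy above the separated molecules at PBE0-D3(BJ)/def2-SVP//B3LYP-D3(BJ)/def2-SVP in the gas phase and a barrier of 28.1 kcal/mol in electronic energy above the separated molecules at ωB97X-D/def2-TZVP//B3LYP-D3(BJ)/def2-SVP in the gas phase.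

And the energy of the whole step, from the two reactants to the product? The sequence opens with a reaction energy of -33.5 kcal/mol in electronic energy between the separate, relaxed molecules of the two sides at B3LYP-D3(BJ)/def2-SVP in the gas phase. Next the calculation yields a reaction energy of -26.7 kcal/mol in electronic energy between the separate, relaxed molecules of the two sides at B3LYP/6-31G(d)//B3LYP-D3(BJ)/def2-SVP in the gas phase, and then a reaction energy of -26.5 kcal/mol in electronic energy between the separate, relaxed molecules of the two sides at B3LYP/def2-SVP//B3LYP-D3(BJ)/def2-SVP in the gas phase. After these stands a reaction energy of -25.6 kcal/mol in electronic energy between the separate, relaxed molecules of the two sides at B3LYP-D3(BJ)/def2-TZVP//B3LYP-D3(BJ)/def2-SVP in the gas phase. The two other functionals give a reaction energy of -42.8 kcal/mol in electronic energy between the separate, relaxed molecules of the two sides at PBE0-D3(BJ)/def2-SVP//B3LYP-D3(BJ)/def2-SVP in the gas phase and a reaction energy of -33.5 kcal/mol in electronic energy between the separate, relaxed molecules of the two sides at ωB97X-D/def2-TZVP//B3LYP-D3(BJ)/def2-SVP in the gas phase.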